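This is a case in which a forecaster could see the drawn structures, the bonds that change, the level, the medium and the question asked, and could see no number from the calculation. The step as drawn is `c1ccc(-[n:5]2[n:8][cH:6][n:9][n:4]2)cc1>>c1ccc([N-:5][N+:8]#[CH:6])cc1.[N:9]#[N:4]`. As drawn, from left to right, this step is a loss of dinitrogen from a 2-substituted tetrazole to a nitrile imine. The ring of the reactant has five atoms: N5, N8, C6, N9 and N4. The phenyl group stands on N5, and C6 carries the one hydrogen. Two ring bonds break, C6-N9 and N5-N4. N9 and N4 leave as dinitrogen, and N5, N8 and C6 remain as a chain of three atoms, with the phenyl group still on N5.

The forecaster reasoned that the ring would have to surrender its cyclic stabilisation on the way to the saddle point. The new triple bond would be complete only at the very end of the path. The product dipole was thought to be a high-energy, charge-separated species. The phenyl group should help by spreading the negative charge developing on N5. The forecaster inferred a single figure for the barrier from these points. The forecaster reasoned that an uphill fragmentation should give a transition state resembling the products. Both breaking bonds should be stretched well beyond their distances in the ring. C6-N9 was expected to be the more extended of the two, since C6 would already be moving toward the carbon of the nitrile imine. N5-N4 should lag behind it, since the charge on N5 would help that bond only as it lengthened. The forecaster concluded that the transition state would be late.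

The calculation's account begins with the intact ring. The optimised reactant has C6-N9 at 1.35 Å at the reactant end of the path and N5-N4 at 1.33 Å. The computed saddle point has C6-N9 at 1.77 Å at the transition state, and the forecast of 2.05 Å for C6-N9 was 0.28 Å too long. For the nitrogen-nitrogen bond, the same structure has N5-N4 at 2.28 Å, and the forecast of 1.95 Å for N5-N4 was 0.33 Å too short.

How far have the bonds come at this point? The charges are IAO charges and the bond orders are of Wiberg's kind, in the IAO basis, at B3LYP-D3(BJ)/def2-SVP. The two bonds that break carry a bond order of 0.54 for C6-N9 at the transition state and a bond order of 0.26 for N5-N4. Within the fragments stand a bond order of 1.89 for C6-N8 and a bond order of 2.56 for N4-N9. Measured against each bond's own change, C6-N9 stands at 60% of its change in bond order, and N5-N4 stands at 80% of its change in bond order. The two breaking bonds have made 70% of their change in bond order on average. The blind forecast that the transition state would be late holds: this is a late transition state. Along the path N5-N4 changes before C6-N9, and the path runs in two stages through a single transition state, with no minimum between them.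

The energies come next. Unless something else is named, barriers are counted from the minimum at the reactant end of the path and given in electronic energy, in the gas phase, at ωB97M-V/def2-TZVP//B3LYP-D3(BJ)/def2-SVP. The step as a whole carries a 20.6 kcal/mol reaction energy at ωB97M-V/def2-TZVP//B3LYP-D3(BJ)/def2-SVP in the gas phase, in electronic energy, between the minima at the two ends of the path. The question of the surroundings has two answers in the calculation, and the first concerns acetonitrile: going from the gas phase to the SMD (solvation model based on density) continuum model of acetonitrile at B3LYP-D3(BJ)/def2-SVP, in electronic energy, raises the barrier, counted from the reactant at its lowest located minimum, by 3.2 kcal/mol. The second concerns toluene: going from the gas phase to the SMD (solvation model based on density) continuum model of toluene at B3LYP-D3(BJ)/def2-SVP, in electronic energy, raises the barrier, counted from the reactant at its lowest located minimum, by 2.6 kcal/mol. What remains is the height of the barrier itself: on the geometries optimised at B3LYP-D3(BJ)/def2-SVP, the saddle point's and those of the minima on both sides, the barrier in electronic energy above the minimum at the reactant end of the path in the gas phase comes to 40.6 kcal/mol at B3LYP-D3(BJ)/def2-SVP, 49.4 kcal/mol at PBE0-D3(BJ)/def2-SVP, 48.1 kcal/mol at ωB97X-D/6-311+G(d,p), 51.5 kcal/mol at ωB97X-D/def2-SVP and 48.4 kcal/mol at ωB97M-V/def2-TZVP. The blind forecast of 40.0 kcal/mol for the barrier in electronic energy above the minimum at the reactant end of the path at ωB97M-V/def2-TZVP//B3LYP-D3(BJ)/def2-SVP in the gas phase was 8.4 kcal/mol too low.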